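Look first at what sits on the reacting atoms. The azide `N#CC[N:6]=[N+:5]=[N-:7]` is a chain of three nitrogens. N6 carries a methylene that bears a cyano group, N5 stands in the middle, and N7 is the bare terminal nitrogen. The alkyne `Fc1ccc(C[C:3]#[CH:8])cc1` has a hydrogen on C8, while C3 carries a methylene joined to a fluorophenyl ring.

Which atoms can meet? Each end of the azide can bond to either alkyne carbon, and the two orientations give two paths. The substituted carbon at terminal nitrogen path makes the new bonds N6-C8 and N7-C3: `N#CC[N:6]=[N+:5]=[N-:7].Fc1ccc(C[C:3]#[CH:8])cc1>>N#CC[n:6]1[n:5][n:7][c:3](Cc2ccc(F)cc2)[cH:8]1`. The substituted carbon at substituted nitrogen path makes the new bonds N6-C3 and N7-C8: `N#CC[N:6]=[N+:5]=[N-:7].Fc1ccc(C[C:3]#[CH:8])cc1>>N#CC[n:6]1[n:5][n:7][cH:8][c:3]1Cc1ccc(F)cc1`. The two products, `N#CC[n:6]1[cH:8][c:3](Cc2ccc(F)cc2)[n:7][n:5]1` and `N#CC[n:6]1[n:5][n:7][cH:8][c:3]1Cc1ccc(F)cc1`, each hold a ring of five atoms. With the terminal nitrogen product, C8 stands between the two ring atoms that carry methylene groups, and with the substituted nitrogen product those two atoms are neighbours.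

What might one expect from these structures? The forecaster reasoned that the cyano group would pull density out of the azide through the methylene and leave N7 the electrophilic end. It expected N6 to be the nucleophilic end. The forecaster thought that a weak donor effect of the benzyl group would make C8 the nucleophilic carbon and C3 the electrophilic one. Pairing N7 with C8 and N6 with C3 should give a small electronic bias toward the substituted nitrogen path. Against that bias, the forecaster argued that the cyanomethyl and benzyl groups would come side by side in a transition state with C3 bonding to N6. That contact should be moderate and about the size of the electronic bias. The forecaster expected that the two effects would nearly cancel and that the two barriers would come out about the same, with the terminal nitrogen path marginally lower.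

Now the barriers. Energies are given in electronic energy at ωB97M-V/def2-TZVP//B3LYP-D3(BJ)/def2-SVP in the gas phase and a barrier is counted from the separated molecules, unless something else is named. The blind forecast that the two barriers would come out about the same does not hold: the barrier in electronic energy above the separated molecules at ωB97M-V/def2-TZVP//B3LYP-D3(BJ)/def2-SVP in the gas phase on the substituted carbon at terminal nitrogen path, 19.4 kcal/mol, is higher than that on the substituted carbon at substituted nitrogen path, 16.1 kcal/mol. On the size of the gap, the blind forecast of 0.6 kcal/mol for the gap between the two barriers in electronic energy above the separated molecules at ωB97M-V/def2-TZVP//B3LYP-D3(BJ)/def2-SVP in the gas phase came out 2.7 kcal/mol too small.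

Where does that leave the two paths? The substituted carbon at substituted nitrogen path is favoured over the substituted carbon at terminal nitrogen path, of the paths computed. Set side by side, the barrier in electronic energy above the separated molecules at ωB97M-V/def2-TZVP//B3LYP-D3(BJ)/def2-SVP in the gas phase of the substituted carbon at terminal nitrogen path lies 3.3 kcal/mol above that of the substituted carbon at substituted nitrogen path.

And the products of the two paths? The reaction energy in electronic energy between the separate, relaxed molecules of the two sides at ωB97M-V/def2-TZVP//B3LYP-D3(BJ)/def2-SVP in the gas phase on the substituted carbon at substituted nitrogen path, -77.2 kcal/mol, is lower than that on the substituted carbon at terminal nitrogen path, -74.2 kcal/mol.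

How far have the bonds come at the saddle points? The bond orders are of Wiberg's kind, in the IAO basis and the charges are IAO charges, at B3LYP-D3(BJ)/def2-SVP. The transition state is early in both paths. Between the paths, the two paths are about the same in the mean share of their change in bond order that the two forming bonds have made, the charge on N6 and the charge on N7, all at the transition state.

The next question is the balance of the two forming bonds. The synchronicity at the transition state of the substituted carbon at substituted nitrogen path, 0.88, is smaller than that at the transition state of the substituted carbon at terminal nitrogen path, 0.98. At the transition state of the substituted carbon at terminal nitrogen path, N7-C3 and N6-C8 are about equally far along.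

What do the alkyne carbons carry at these points? One saddle point shows C8 with a charge of -0.19 e at the transition state of the substituted carbon at terminal nitrogen path beside C3 with a charge of -0.02 e. The other shows C8 with a charge of -0.22 e at the transition state of the substituted carbon at substituted nitrogen path beside C3 with a charge of 0.02 e.

One comparison remains. The barrier in electronic energy above the separated molecules at B3LYP-D3(BJ)/def2-SVP in the gas phase on the substituted carbon at terminal nitrogen path, 13.4 kcal/mol, is higher than that on the substituted carbon at substituted nitrogen path, 9.2 kcal/mol.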